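`COC(=O)CC[C:3](CCC(=O)OC)=[O+:1][O-:4]`

The bonds at stake, C3-O4 and C3-O1, stand in the reaction as drawn: `COC(=O)CC[C:3](CCC(=O)OC)=[O+:1][O-:4]>>COC(=O)CC[C:3]1(CCC(=O)OC)[O:1][O:4]1`. As drawn, from left to right, this step is a closure of a carbonyl oxide to a dioxirane. The reactant is one open-chain molecule, and its reacting unit is the three-atom chain C3, O1, O4. C3 and O1 are joined by a double bond, O1 and O4 by a single bond, and O4 is the terminal atom of the unit. The drawing places a positive formal charge on O1 and a negative formal charge on O4, while C3 carries none. The product is one molecule as well, neutral at every atom, and it holds a three-membered ring made of one carbon atom and two oxygen atoms. On the product side C3-O4 forms, and it is the one new bond of the step. C3-O1 drops to a single bond in the same step. No bond drawn in the reactant is gone outright from the product. Both sides hold the same atoms in the same number, which makes the product an isomer of the reactant. C3 carries two identical substituents, each a chain of two methylene groups ending in a methyl ester, and the ester carbon is the third atom along each chain counted from C3. A reaction energy here is the product side's energy less the reactant side's, taken between the reactant and the product, each at its lowest located minimum; throughout this class one molecule becomes another; geometries, harmonic frequencies and energies are all computed at B3LYP-D3(BJ)/def2-SVP in the gas phase. The correction of this step is +0.3 kcal/mol: its reaction energy is -17.8 kcal/mol in electronic energy and -17.5 kcal/mol with zero-point energy. The correction is a change in zero-point energy, the energy that every vibration keeps even at absolute zero: as many molecules leave as entered, and what changes is how stiff the vibrations are. Leaving the class aside and counting all 17,607 computed steps in which one molecule becomes another, none larger than 26 non-hydrogen atoms, the median correction is 0.0 kcal/mol, four in five from -0.9 kcal/mol to +1.9 kcal/mol; where no class is known, the rule by the count of molecules adds nothing to the electronic reaction energy; keep a margin of 1.9 kcal/mol. In this class by itself 32 steps are counted: a median correction of +0.6 kcal/mol, with four in five from +0.3 kcal/mol to +0.8 kcal/mol; the step told here stands at the lower end of that range. To estimate the reaction energy with zero-point energy of a further step of this class, add 0.6 kcal/mol to its electronic reaction energy and allow a margin of 0.3 kcal/mol, that range's farthest reach from its median, which covers at least four in five of the counted steps; it is the correction's spread that the margin measures: how accurate the reaction energy is at this level is another matter. This step by the count of molecules: -17.8 kcal/mol unchanged, against -17.5 kcal/mol from the calculation, a gap of 0.3 kcal/mol, inside the count's margin of 1.9 kcal/mol. The class's rule, worked likewise: -17.8 kcal/mol plus 0.6 kcal/mol gives -17.2 kcal/mol, and that lies 0.3 kcal/mol from the computed -17.5 kcal/mol, inside the class's margin of 0.3 kcal/mol; of the two rules neither lands nearer.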